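Read as drawn, `C=C[C:3]#[N+:5][O-:1].O=C1C=CC(=O)[CH:7]=[C:6]1Cl>>C=C[C:3]1=[N:5][O:1][C@:6]2(Cl)C(=O)C=CC(=O)[C@H:7]12` makes two new bonds, C3-C7 and O1-C6, and breaks none. C3-N5 drops from a triple bond to a double bond, and C7-C6 drops from a ring double bond to a single bond.

The first partner, `C=C[C:3]#[N+:5][O-:1]`, is a nitrile oxide: O1 carries the formal negative charge, N5 the formal positive charge, and C3, triple-bonded to N5, bears a vinyl group. The second partner, `O=C1C=CC(=O)[C:6](Cl)=[CH:7]1`, is a chlorobenzoquinone, a six-membered ring with two carbonyl groups and two carbon-carbon double bonds. One of these double bonds is C7-C6. C6 bears the chlorine, C7 bears a hydrogen, and each of them is joined to a carbonyl carbon. The other ring double bond carries two hydrogens and takes no part in the change as drawn.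

The two ends of the nitrile oxide meet the two ring carbons: C3 goes to C7, the carbon with the hydrogen, and O1 goes to C6, the carbon with the chlorine. In the product, `C=C[C:3]1=[N:5][O:1][C@:6]2(Cl)C(=O)C=CC(=O)[C@H:7]12`, the formal charges are gone. N5 is doubly bonded to C3 and singly bonded to O1, and O1 is singly bonded to N5 and to C6. Read round the new five-membered ring from C3, the path runs to N5, O1, C6, C7 and back to C3, and this ring shares C6-C7 with the six-membered ring. C6 now has the chlorine, O1, C7 and a carbonyl carbon as neighbours. C7 keeps its hydrogen and has C3, C6 and a carbonyl carbon around it. Both are drawn as stereocentres. The vinyl group stays on C3, and every atom of both partners is found in the product.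

All of this happens in one reaction step, and at its saddle point the reacting atoms form a ring of five atoms.

Each number in a solvent rests on single points at the gas-phase geometries, in electronic energy at B3LYP-D3(BJ)/def2-SVP, and is set against the gas phase; the barrier is counted from the complex of the two partners; up to 0.5 kcal/mol counts as about the same. For this saddle point the calculation finds a barrier of 14.8 kcal/mol in the gas phase. In the conductor-like model acetonitrile lowers the barrier by 0.2 kcal/mol and toluene lowers it by 0.1 kcal/mol: both count as about the same as in the gas phase. In SMD acetonitrile leaves the barrier unchanged to the tenth of a kcal/mol and toluene raises it by 0.5 kcal/mol: both count as about the same as in the gas phase. The two continuum models part most for toluene: SMD gives a barrier 0.6 kcal/mol higher than the conductor-like model. Charges are IAO charges. The labelled atoms are the nitrile oxide's carbon C3, nitrogen N5 and oxygen O1, and the ring carbons C6, bearing the chlorine, and C7, bearing the hydrogen; at them C3-C7 and O1-C6 form, C3-N5 drops to a double bond and C7-C6 drops to a single bond. At the transition state the labelled atoms bear about as much charge, signs aside, as at the reactant end of the path. Take 100 steps computed alike whose labelled atoms bear about as much charge, signs aside, at the transition state: acetonitrile in the conductor-like model lowers the barrier in 47 of them, leaves it about the same in 35 and raises it in 18; this step is among the 35 with about the same barrier; in SMD acetonitrile leaves this step's barrier about the same.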